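How high is the barrier when two aromatic rings must slip past each other? You start from the drawing, and today you have a pair to read. First comes `c12c(cn(c2c(c(c(OC)c1)OC)OC)C)-c1[cH:5][c:8]([c:9]([C:4]#N)c(n1)N)-[c:3]1[c:2]([Cl:1])cc(c[cH:6]1)F`, molecule A, where the moving part is C3-C8. Then comes `[cH:16]1ccc[c:12]([c:18]1-[c:17]1[cH:13]n(-c2ccc(N)cc2)c[c:14]1C(=[O:19])c1cc(OC)c(c(OC)c1)OC)[Cl:15]`, molecule B, where the moving part is C17-C18. In each the step is the passage of two linked aromatic rings through one plane. Look at what is alike at the moving part: in both drawings one partner of the axis is a benzene ring with a chlorine on it, and that ring enters through C3 in molecule A and through C18 in molecule B. Now look at what differs there: the other partner. C8 belongs to a pyridine ring, whereas C17 belongs to a pyrrole ring. Structures and energies were obtained with OrbMol v2 (a neural network potential).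

Read molecule A outward from the axis. Its benzene ring also holds a fluorine opposite C3. Its pyridine ring holds an amino group on the carbon between the ring nitrogen and C9, and an indole on the carbon next to C5. That indole has a methyl group on its nitrogen and methoxy groups on its benzene half. Of the four atoms beside the axis of molecule A, C2 bears a chlorine, C6 bears a hydrogen, C9 bears a cyano group and C5 bears a hydrogen. What happens to these atoms as the axis turns? In the flat form of molecule A C2 lines up with C5, and C6 with C9. Notice the pairing: on each edge a hydrogen faces a group. How far do the rings turn? In the starting form the angle between the two ring planes of molecule A is about 60°, at the top of the barrier 1°, in the final form about 60°. Which contacts do you watch? On the edge where C2 of molecule A faces C5, the closest contact at the top of the barrier is Cl1···H5 at 2.23 Å. At the top of the barrier, where C6 of molecule A meets C9, H6···C4 is down to 2.02 Å. At the top of the barrier C3-C8 of molecule A comes to 1.51 Å; it is 1.48 Å in the starting form and 1.49 Å in the final form. Gas-phase electronic energy is meant, counted from the starting form. The calculation gives a 12.5 kcal/mol barrier for molecule A. A single starting conformer stands behind each barrier. The end of molecule A lies at 0.2 kcal/mol against the start, which counts as level. The potential approximates ωB97M-V in def2-TZVPD.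

Now read molecule B the same way. Its pyrrole nitrogen carries a benzene ring with an amino group opposite that nitrogen. Next to the axis of molecule B, C13 bears a hydrogen, C14 bears an acyl carbon, C16 bears a hydrogen and C12 bears a chlorine. That acyl carbon holds O19 as its carbonyl oxygen and carries a benzene ring with methoxy groups, and H16 sits on C16. Going through the plane brings C14 of molecule B past C16 and C13 past C12. Again each edge pairs a hydrogen with a group. And the turn here? The twist of one ring against the other of molecule B moves from about 50° through 5° at the top of the barrier to about 65°. Which contacts come up now? On the edge where C14 of molecule B faces C16, the closest contact at the top of the barrier is O19···H16 at 2.07 Å. On the edge where C13 of molecule B faces C12, the closest contact at the top of the barrier is H13···Cl15 at 2.40 Å. At the top of the barrier the angle C17-C18-C12 of molecule B comes to 126°; it is 124° in the starting form and 122° in the final form. You now read off a barrier of 5.8 kcal/mol for molecule B. The end of molecule B lies at 0.4 kcal/mol against the start, which counts as level. One transition state was located in each molecule, and others may exist. Now set the pair side by side. From molecule B to molecule A the barrier goes up by 6.7 kcal/mol. What does that figure cover? The molecules differ in more than the groups next to the axis.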